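A: Take the groups on the reacting atoms in `CC[C:4]#[C:8][C@@H:3](C)[O:7][CH:6]=[CH2:9]>>CC[C:4]([CH2:9][CH:6]=[O:7])=[C:8]=[CH:3]C`. C3 carries a methyl group and a hydrogen, and it joins O7 to the alkyne carbon C8. C4, the other alkyne carbon, carries an ethyl group. On the far side of O7 stands the vinyl group, C6 with its methylene end C9.

B: And on the right of the arrow?

A: There C4 keeps its ethyl group and now also holds a two-carbon chain through C9, which ends in the aldehyde group of C6 and O7. C3 keeps its methyl group and its hydrogen, and C3, C8 and C4 make up an allene. C8 stands between C3 and C4 on both sides of the arrow. O7 is bonded to two carbons on the left and to C6 alone on the right.

B: Which bonds must change, reading the drawing alone?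

A: C9-C4 forms and O7-C3 breaks. C6-O7 rises to a double bond, and C9-C6 drops to a single bond. C3-C8 rises to a double bond, and the triple bond C8-C4 becomes a double bond.

B: What sort of step is that?

A: The step drawn here, read from left to right, is a propargyl Claisen-type [3,3]-sigmatropic rearrangement to an allene. In the computed transition state, the group on the carbon losing its bond to oxygen is pseudo-equatorial: seen along the breaking bond, it lies farther than that carbon's hydrogen from the carbon beyond the oxygen; the pseudo-axial arrangement was not computed, so this barrier is that of the pseudo-equatorial arrangement alone and is not shown to be the reaction's lowest.

B: Which atoms take part in the ring?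

A: In the transition state the reacting atoms form a ring of six atoms: C3, O7, C6, C9, C4 and C8. Take C9-C4 and O7-C3 as the bonds to watch. What follows is electronic energy at B3LYP-D3(BJ)/def2-SVP in the gas phase wherever nothing else is named, with each barrier counted from the minimum at the reactant end of the path. Bond orders are Wiberg bond orders in the IAO basis and charges are IAO charges.

B: Where do C9-C4 and O7-C3 stand near the start of the stretch in which the bonds change?

A: 3% into the stretch of the path in which the bonds change, the electronic energy at B3LYP-D3(BJ)/def2-SVP in the gas phase stands at 14.4 kcal/mol above the minimum at the reactant end of the path; C9-C4 is 2.65 Å long (bond order 0.04), O7-C3 is 1.48 Å long (0.85).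

B: Where does the transition state lie?

A: The transition state lies at 40% of the stretch of the path in which the bonds change. The climb to it comes out as a 25.3 kcal/mol barrier in electronic energy above the minimum at the reactant end of the path at B3LYP-D3(BJ)/def2-SVP in the gas phase. Beside that stands a 30.8 kcal/mol barrier in electronic energy above the minimum at the reactant end of the path at ωB97M-V/def2-TZVP//B3LYP-D3(BJ)/def2-SVP in the gas phase.

B: How far have the bond changes come there?

A: Judged by how far the bond changes have come at the transition state, 39% on average (under 40% early, over 60% late), the transition state is early; the per cent of the stretch says where it lies on the way, which is another measure. The path runs in one stage.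

B: Where do C9 and C4, and O7 and C3, stand at the next point past the transition state?

A: 50% into the stretch of the path in which the bonds change, the electronic energy at B3LYP-D3(BJ)/def2-SVP in the gas phase stands at 23.9 kcal/mol above the minimum at the reactant end of the path; C9-C4 is 2.17 Å long (bond order 0.42), O7-C3 is 1.97 Å long (0.33). At 50% of that stretch the path is not yet at its end: the energy there lies 44.6 kcal/mol above the minimum at the product end of the path. The calculation gives a reaction energy in electronic energy between the minima at the two ends of the path at B3LYP-D3(BJ)/def2-SVP in the gas phase that comes to -20.7 kcal/mol.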